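Let us begin with what the forecaster could see and what it could not. It has the structures, the bonds that change, the level and the medium in front of it, and it has no number from the calculation. So we put the step on the board the same way: `CC(=O)[C:8]1=[CH:7]CCCC1.FC(F)(F)[C:10](=[O:3])[O:4][OH:1]>>CC(=O)[C@:8]12CCCC[C@H:7]1[O:1]2.FC(F)(F)[C:10]([OH:3])=[O:4]`.

The step drawn here, read from left to right, is an epoxidation of an alkene by a peracid (the Prilezhaev reaction).

Partner A is `CC(=O)[C:8]1=[CH:7]CCCC1`, which bears C7 and C8, and partner B is `[O:3]=[C:10]([O:4][OH:1])C(F)(F)F`, which bears O1, O3, O4, H1 and C10.

Let us read the drawing together. Partner A is a ring of six carbons. The acetyl group stands on C8, and C7 carries one hydrogen at the other end of the ring double bond. In partner B the trifluoromethyl group stands on C10. From the two sides of the arrow, C8-O1, C7-O1 and H1-O3 form, while O1-H1 and O1-O4 break. C8-C7 drops to a single bond, C10-O3 drops to a single bond, and O4-C10 rises to a double bond.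

Now the forecaster's line of thought. The forecaster reasoned that the acetyl group would pull electron density from the double bond and raise the barrier. The forecaster reasoned that the trifluoromethyl group would make partner B a stronger electrophile and lower the barrier. The forecaster judged that these two effects would balance into one figure above the complex. The forecaster argued that the neighbouring carbonyl would disfavour partial positive charge on C8 and that O1 would stay at a distance from that carbon. The forecaster reasoned that the proton transfer would trail the oxygen transfer and that H1 would stay mostly bound to O1. The forecaster concluded that a stretched peroxide bond and long carbon-oxygen bonds would put the transition state midway along the path.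

We turn to the energy. Energies are given in electronic energy at ωB97M-V/def2-TZVP//B3LYP-D3(BJ)/def2-SVP in the gas phase and a barrier is counted from the complex of the two partners, unless something else is named. Over the whole step we have a reaction energy of -59.7 kcal/mol between the minima at the two ends of the path, in electronic energy at ωB97M-V/def2-TZVP//B3LYP-D3(BJ)/def2-SVP in the gas phase. For the two partners at the saddle point, the 1.3 kcal/mol of electronic energy to distort partner A, the 22.7 kcal/mol of electronic energy to distort partner B and the electronic interaction energy of -20.3 kcal/mol between them add up to the barrier of 3.7 kcal/mol in electronic energy above the separated molecules at B3LYP-D3(BJ)/def2-SVP in the gas phase. For the step itself, the calculation arrives at a barrier that comes to 21.2 kcal/mol above the complex of the two partners, in electronic energy at ωB97M-V/def2-TZVP//B3LYP-D3(BJ)/def2-SVP in the gas phase. The blind forecast of 17.0 kcal/mol for the barrier in electronic energy above the complex of the two partners at ωB97M-V/def2-TZVP//B3LYP-D3(BJ)/def2-SVP in the gas phase came out 4.2 kcal/mol too low.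

Now the saddle point itself, in which the acetyl carbonyl group lies s-trans to the reacting C8-C7 double bond. The optimised structure has a C8-O1 distance of 2.25 Å at the transition state. The forecast of 2.25 Å for C8-O1 came out exactly right, which counts as a hit. The other carbon that receives O1 shows a C7-O1 distance of 2.06 Å. At the far end of the array, the hydrogen's new partner stands with an H1-O3 distance of 1.75 Å. The forecast of 1.55 Å for H1-O3 came out 0.20 Å too short. The bond that H1 has to leave runs from an O1-H1 distance of 0.99 Å at the reactant end of the path to an O1-H1 distance of 1.00 Å at the transition state. On the peroxide side we have an O1-O4 distance of 1.43 Å at the reactant end of the path and then an O1-O4 distance of 1.80 Å at the transition state.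

What about the electrons? The charges are IAO charges and the bond orders are of Wiberg's kind, in the IAO basis, at B3LYP-D3(BJ)/def2-SVP. On the orbital side, the gap from the HOMO of partner A to the LUMO of partner B at B3LYP-D3(BJ)/def2-SVP, 5.1 eV, is smaller than the gap from the HOMO of partner B to the LUMO of partner A at B3LYP-D3(BJ)/def2-SVP, 7.3 eV. In the charges, partner A has given up 0.33 e of charge at the transition state, and partner B has taken up 0.33 e of charge at the transition state.

How far has each bond come at the top? O1-O4 has made 44% of its change in bond order at the transition state, and C7-O1 has made 31% of its change in bond order. Of the remaining bonds, C8-O1 has made 23% of its change in bond order. For the hydrogen, H1-O3 has made 9% of its change in bond order, and O1-H1 has made 4% of its change in bond order. Along the path the bonds change in one stage. On average the several forming and breaking bonds stand at 22% of their change in bond order at the transition state. The blind forecast that the transition state would be central does not hold: the saddle point is early.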